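Question: for the fragmentation `N[C@@H:7]([CH:6]=O)[CH2:9]O>>N/[CH:7]=[CH:9]/O.O=[CH2:6]`, how high is the barrier, where does the migrating hydrogen sit at the saddle point, and how far along the path does that saddle point lie?

A forecaster who works from the drawing alone sees the connectivity and the list of bonds that change. It sees no energy, no distance and no bond order. The reactant `N[C@@H:7]([CH:6]=O)[CH2:9]O` carries an amino group and an aldehyde group on C7, and a hydroxyl group on the neighbouring C9. The products are `N/[CH:7]=[CH:9]/O` and `[CH2:6]=O`. H9 leaves C9 and ends on the aldehyde carbon C6. In the same step C7-C6 breaks, and C7-C9 rises to a double bond. The atoms H9, C9, C7 and C6 therefore close a ring of four atoms at the transition state.

The forecaster reasoned that this four-centre loop offers poor orbital overlap for a hydrogen shift coupled to the cleavage of a carbon-carbon bond, so the barrier should be very high. It thought that the amino and hydroxyl groups would feed electron density into the growing double bond, and that this would take something off the barrier. In the forecaster's view these groups could not repair the poor overlap. The forecaster assumed that the reaction would be close to thermoneutral or mildly endothermic, and that the small ring would be tight. The forecaster concluded that the hydrogen should sit about midway between its two carbons, somewhat closer to C6 than to C9, with both distances expected to be stretched beyond an ordinary bond from carbon to hydrogen. The position of the transition state along the path was expected to be central.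

Now the calculation, beginning with the geometry around H9. In the reactant minimum the optimised structure has C9-H9 at 1.10 Å at the reactant end of the path. At the saddle point the bond being made appears as C6-H9 at 1.25 Å at the transition state, against C6-H9 at 1.12 Å at the product end of the path. The blind forecast of 1.42 Å for C6-H9 at the transition state was 0.17 Å too long. The bond that H9 is leaving stands as C9-H9 at 1.70 Å. On this second distance, the forecast of 1.48 Å for C9-H9 was 0.22 Å too short. The carbon skeleton comes next: the calculation finds C7-C6 at 1.52 Å at the reactant end of the path and C7-C6 at 1.69 Å at the transition state.

The energy follows. As a convention, energies are given in electronic energy at B3LYP-D3(BJ)/def2-SVP in the gas phase, unless something else is named, and a barrier is counted from the minimum at the reactant end of the path. Passing through the ring of four atoms costs a barrier in electronic energy above the minimum at the reactant end of the path at B3LYP-D3(BJ)/def2-SVP in the gas phase that comes to 64.0 kcal/mol. The blind forecast of 72.0 kcal/mol for the barrier in electronic energy above the minimum at the reactant end of the path at B3LYP-D3(BJ)/def2-SVP in the gas phase was 8.0 kcal/mol too high. The two minima are separated by a 20.6 kcal/mol reaction energy in electronic energy between the minima at the two ends of the path at B3LYP-D3(BJ)/def2-SVP in the gas phase. At this level, and between these minima, the reaction is more endothermic than the forecaster assumed.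

What remains is how far each bond has come at the saddle point. For this, the bond orders are of Wiberg's kind, in the IAO basis and the charges are IAO charges. For the two bonds to hydrogen, C6-H9 has covered 70% of the way to its product bond order at the transition state, and C9-H9 has covered 77% of the way to its product bond order. For the carbon-carbon bond, C7-C6 has covered 27% of the way to its product bond order. Over the set, the three forming and breaking bonds have made 58% of their change in bond order on average. As to the place of the saddle point on the path, the blind forecast that the transition state would be central holds: this is a central transition state.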